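Study notes on this step, taken from the top. At the reactant end there are two separate molecules, and every bond stands as drawn on the left of the arrow: `O=[C:5]=[C:7](F)F.CC[C:1]#[C:3]C(F)F>>CC[C:1]1=[C:3](C(F)F)[C:5](=O)[C:7]1(F)F`.

As drawn, from left to right, this step is a [2+2] cycloaddition of a ketene with an alkyne to a cyclobutenone.

Reading the left side atom by atom. In the ketene, C5 carries the oxygen through a double bond and is also double-bonded to C7, and C7 carries two fluorines. In the alkyne, C1 and C3 are joined by a triple bond; C1 carries an ethyl group and C3 a difluoromethyl group.

Now the right side. C1, C3, C5 and C7 make up a ring of four carbons. C5 keeps its oxygen as a carbonyl group, C7 keeps both fluorines, C1 keeps the ethyl group and C3 keeps the difluoromethyl group. Two bonds form: C7-C1 and C5-C3. Each of them joins one carbon of the ketene to one carbon of the alkyne. C7-C5 drops to a single bond. C3-C1 is triple on the left of the arrow and double on the right, and it is the one double bond between carbons in the ring.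

Conventions, for when I reread this: unless something else is named, barriers are counted from the complex of the two partners and given in electronic energy, in the gas phase, at B3LYP-D3(BJ)/def2-SVP. Also, by bond order is meant the Wiberg bond order in the IAO basis.

Now take the two pairs of atoms that must bond, C7 with C1 and C5 with C3. The point at 1% of the stretch of the path in which the bonds change has an electronic energy at B3LYP-D3(BJ)/def2-SVP in the gas phase of 4.7 kcal/mol above the complex of the two partners, with 2.99 Å for C7-C1 (bond order 0.01), 2.42 Å for C5-C3 (0.10).

How high is the transition state on the way to C5-C3 and C7-C1? The calculation gives a barrier of 7.5 kcal/mol in electronic energy above the complex of the two partners at B3LYP-D3(BJ)/def2-SVP in the gas phase. Beside it stands a barrier of 9.9 kcal/mol in electronic energy above the complex of the two partners at ωB97M-V/def2-TZVP//B3LYP-D3(BJ)/def2-SVP in the gas phase.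

Where on the stretch in which C7-C1 and C5-C3 change does the transition state lie? The transition state comes at 15% of the stretch of the path in which the bonds change.

Which of the two new bonds has come further at the transition state, C5-C3 or C7-C1? At the transition state, C5-C3 is further along than C7-C1.

Do C5-C3 and C7-C1 change together, or one after the other? Along the path C5-C3 changes before C7-C1.

At what place on the path does each of C5-C3 and C7-C1 reach the midpoint of its change? C5-C3 reaches half of its change at 20% of the stretch of the path in which the bonds change, and C7-C1 reaches half of its change at 65% of that stretch.

The path runs in two stages through a single transition state, with no minimum between them.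

Back to the atoms of C5-C3 and C7-C1 for one more look. The point at 51% of the stretch of the path in which the bonds change has an electronic energy at B3LYP-D3(BJ)/def2-SVP in the gas phase of 0.3 kcal/mol below the complex of the two partners, with 2.51 Å for C7-C1 (bond order 0.32), 1.55 Å for C5-C3 (0.80).

The point at 51% of that stretch is not the path's end: its energy stands 68.3 kcal/mol above the minimum at the product end of the path. The step as a whole comes with a reaction energy of -68.6 kcal/mol in electronic energy between the minima at the two ends of the path at B3LYP-D3(BJ)/def2-SVP in the gas phase.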